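Look at the bonds that have to be made and broken in `CC(C)/[C:6](C)=[S+:5]/[O-:9].FC(F)(F)[C:4]#[CH:7]>>CC(C)[C@:6]1(C)[S:5][O:9][CH:7]=[C:4]1C(F)(F)F`. As drawn, from left to right, this step is a 1,3-dipolar cycloaddition of a sulfine (a thiocarbonyl oxide) to an alkyne.

What is new in the product? Two bonds form. C6-C4 joins the carbon of the sulfine to the substituted carbon of the alkyne, and O9-C7 joins the oxygen of the sulfine to the terminal carbon of the alkyne. And what breaks? As drawn, no bond breaks: every atom of the two molecules stands in the product. The change lies in the multiple bonds. C6-S5, a double bond in the sulfine `C/[C:6](=[S+:5]\[O-:9])C(C)C`, drops to a single bond. C4-C7, a triple bond in the alkyne `C#CC(F)(F)F`, stands as a double bond in the product `CC(C)[C@:6]1(C)[S:5][O:9][CH:7]=[C:4]1C(F)(F)F`. And S5-O9? You find it drawn as a single bond on both sides, but the formal charges differ: in the sulfine S5 carries a positive charge and O9 a negative one, and in the product both atoms are neutral.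

What sits on the reacting atoms? Take the sulfine. C6 bears a methyl group and an isopropyl group, and no hydrogen. The isopropyl group is joined to C6 through its central carbon, which carries one hydrogen of its own. S5 is bound to C6 and O9, and O9 is bound to S5 alone. Now the alkyne. C4 bears the trifluoromethyl group, and C7 bears one hydrogen.

Which end goes to which? The drawing pairs C6 with the carbon holding the trifluoromethyl group, and O9 with the carbon holding the hydrogen. Count the neighbours in the product. C6 has gone from three neighbours to four: the methyl group, the isopropyl group, S5 and C4. These are four different groups, and the drawing gives C6 one defined configuration. The trifluoromethyl group stands on C4, directly beside C6, and the hydrogen on C7 stands beside O9. Walk round the product's ring: from C6 to S5, from S5 to O9, from O9 to C7, from C7 to C4, and from C4 back to C6. C4-C7 is the ring's one double bond. At the saddle point, the reacting atoms form a ring of five atoms.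

How far a bond has come means the share that it has made of its change in Wiberg bond order between the path's two ends; energies are electronic, at B3LYP-D3(BJ)/def2-SVP, in the gas phase, counted from the complex of the two partners. This step's barrier is 17.8 kcal/mol and its reaction energy -59.6 kcal/mol. At the saddle point C6-C4 measures 2.43 Å (bond order 0.25) and O9-C7 measures 1.97 Å (bond order 0.39). The 405 steps of its class, computed alike, have a median of 30% for how far the two forming bonds have come at the saddle point, and eight of ten lie between 28% and 31%; here it is 29% on the mean: this step lies at the lower edge of that span. Of these steps the half with a reaction energy of -57.5 kcal/mol or under has its saddle points at a median of 29%, the other half at 30%: in this class the two halves do not part clearly; this step is of the more downhill half. Its class beside two others computed alike, in the order of their median reaction energies; each gives that median and the median of how far the bonds have come at the saddle points: this step's class, 405 steps: -57.5 kcal/mol, 30%; a loss of carbon dioxide from a beta-lactone ([2+2] cycloreversion to an alkene), 142 steps: -14.7 kcal/mol, 59%; a [2+2] cycloreversion of a beta-lactone to a ketene and a carbonyl compound, 143 steps: +25.4 kcal/mol, 62%. Oxidised sulfur needs a larger basis than def2-SVP. With the geometries unchanged, a better level, ωB97M-V/def2-TZVP, gives this step a barrier of 25.0 kcal/mol and a reaction energy of -50.6 kcal/mol. At ωB97M-V/def2-TZVP the median reaction energy for this step's class would be about -50 kcal/mol in place of -57.5 kcal/mol.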